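`Cl/[CH:2]=[CH:3]\[CH:4]=[CH2:1].O=C1CC[CH:9]=[C:5]1Br`

Let me start with the ring. Six atoms take part at the transition state: C1, C4, C3 and C2 of the diene `Cl/[CH:2]=[CH:3]\[CH:4]=[CH2:1]`, and C5 and C9 of the bromo enone `O=C1CC[CH:9]=[C:5]1Br`. C2 carries the chlorine. C5 carries the bromine and sits next to the carbonyl carbon. C1 is a plain methylene end, C9 a ring carbon with one hydrogen.

Now the fork. Two bonds form in every case. In the ortho pairing they are C1-C9 and C2-C5, and the two halogen-bearing carbons become neighbours. In the meta pairing they are C1-C5 and C2-C9. Each pairing comes as endo and as exo. That makes four paths. The endo ortho one reads `Cl/[CH:2]=[CH:3]\[CH:4]=[CH2:1].O=C1CC[CH:9]=[C:5]1Br>>O=C1CC[C@@H:9]2[CH2:1][CH:4]=[CH:3][C@@H:2](Cl)[C@:5]12Br`. The other products are `O=C1CC[C@@H]2[C@H](Cl)C=CC[C@]12Br` for exo meta, `O=C1CC[C@@H]2CC=C[C@H](Cl)[C@]12Br` for exo ortho and `O=C1CC[C@@H]2[C@@H](Cl)C=CC[C@]12Br` for endo meta.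

My questions. Which of the two new bonds has come further at each saddle point? How high is each barrier? Which path has the lowest one?

I need a yardstick for the bonds: the bond orders are of Wiberg's kind, in the IAO basis and the charges are IAO charges, at B3LYP-D3(BJ)/def2-SVP.

Endo ortho. I look at the two new bonds: C1-C9 has made 58% of its change in bond order at the transition state of the endo ortho path, and C2-C5 has made 16% of its change in bond order. On the sequence, C1-C9 is further along than C2-C5 at the transition state of the endo ortho path.

Exo meta next. Here C1-C5 has made 31% of its change in bond order at the transition state of the exo meta path, and C2-C9 has made 40% of its change in bond order. I leave these two numbers as they stand.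

Exo ortho. In the optimised structure C1-C9 has made 47% of its change in bond order at the transition state of the exo ortho path, and C2-C5 has made 27% of its change in bond order. Again C1-C9 is further along than C2-C5 at the transition state of the exo ortho path.

Endo meta. Now C1-C5 has made 25% of its change in bond order at the transition state of the endo meta path, and C2-C9 has made 46% of its change in bond order. For this pair C2-C9 is further along than C1-C5 at the transition state of the endo meta path.

Where do the saddle points lie along the way? The calculation finds that the transition state is early in all four paths.

Now energies. The convention comes once: barriers are counted from the separated molecules; unless something else is named they are given in electronic energy, in the gas phase, at ωB97M-V/def2-TZVP//B3LYP-D3(BJ)/def2-SVP.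

I go in the same order. The first path has a 29.4 kcal/mol barrier in electronic energy above the separated molecules at ωB97M-V/def2-TZVP//B3LYP-D3(BJ)/def2-SVP in the gas phase on the endo ortho path. The second shows a 28.9 kcal/mol barrier in electronic energy above the separated molecules at ωB97M-V/def2-TZVP//B3LYP-D3(BJ)/def2-SVP in the gas phase on the exo meta path. The third comes to a 28.0 kcal/mol barrier in electronic energy above the separated molecules at ωB97M-V/def2-TZVP//B3LYP-D3(BJ)/def2-SVP in the gas phase on the exo ortho path. The fourth has a 26.3 kcal/mol barrier in electronic energy above the separated molecules at ωB97M-V/def2-TZVP//B3LYP-D3(BJ)/def2-SVP in the gas phase on the endo meta path.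

How wide is the spread? The four values span a range of 3.1 kcal/mol between the lowest and the highest value of the barrier in electronic energy above the separated molecules at ωB97M-V/def2-TZVP//B3LYP-D3(BJ)/def2-SVP in the gas phase in the series.

Verdict time. Computed, the endo meta path is favoured over the exo ortho path, of the paths computed. A caveat belongs here. That verdict is the one of ωB97M-V/def2-TZVP, and only three of every four levels tried name the same winner.

What about the product side? For the four products, in rising order of the reaction energy in electronic energy between the separate, relaxed molecules of the two sides at ωB97M-V/def2-TZVP//B3LYP-D3(BJ)/def2-SVP in the gas phase: the endo meta path, -44.2 kcal/mol; the exo meta path, -42.8 kcal/mol; the endo ortho path, -41.3 kcal/mol, and the exo ortho path, -40.7 kcal/mol, about the same.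

I also want the view from the geometry's own method. There the runner-up shows a 19.8 kcal/mol barrier in electronic energy above the separated molecules at B3LYP-D3(BJ)/def2-SVP in the gas phase on the exo ortho path. Its rival has an 18.6 kcal/mol barrier in electronic energy above the separated molecules at B3LYP-D3(BJ)/def2-SVP in the gas phase on the endo meta path.

Back to the main numbers for the gap between these two: from the exo ortho path to the endo meta path the barrier in electronic energy above the separated molecules at ωB97M-V/def2-TZVP//B3LYP-D3(BJ)/def2-SVP in the gas phase goes down by 1.7 kcal/mol, from 28.0 kcal/mol to 26.3 kcal/mol.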